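Let us start with what is drawn. The diene `[CH2:5]=[CH:6]/[CH:9]=[CH:2]/C(F)(F)F` carries a trifluoromethyl group on C2, and its other end, C5, is a plain methylene. In the partner `CC(=O)/[CH:8]=[CH:3]/Cl`, the acetyl group sits on C8 and the chlorine on C3. Two bonds form, C5-C3 and C2-C8, and a six-membered carbocycle results in `CC(=O)[C@@H:8]1[C@@H:3](Cl)[CH2:5][CH:6]=[CH:9][C@@H:2]1C(F)(F)F`. C6-C9 rises to a double bond, while C5-C6, C9-C2 and C8-C3 drop to single bonds. The saddle point is endo, with the diene s-cis and a ring of six reacting atoms.

What would we say before any number? The forecaster reasoned that the trifluoromethyl group pulls electron density out of the diene, so that it should serve poorly toward an enone that is itself short of electrons. It thought the chlorine would hinder slightly through induction. It also expected pressure where the substituted C2 meets the acetyl-bearing C8, and so it guessed a barrier above that of the unsubstituted parent pair. For the reaction energy the forecaster argued that trading two pi bonds for two sigma bonds should release plenty of energy, and that three neighbouring substituted carbons would trim this somewhat.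

Now we need a convention: what follows is electronic energy at ωB97M-V/def2-TZVP on geometries from B3LYP-D3(BJ)/def2-SVP in the gas phase wherever nothing else is named, with each barrier counted from the separated molecules. For this saddle point we write down a barrier of 17.0 kcal/mol in electronic energy above the separated molecules at ωB97M-V/def2-TZVP//B3LYP-D3(BJ)/def2-SVP in the gas phase. On the height of the climb, the blind forecast of 25.0 kcal/mol for the barrier in electronic energy above the separated molecules at ωB97M-V/def2-TZVP//B3LYP-D3(BJ)/def2-SVP in the gas phase lies 8.0 kcal/mol over the calculated value. The calculation also supplies a -45.9 kcal/mol reaction energy in electronic energy between the separate, relaxed molecules of the two sides at ωB97M-V/def2-TZVP//B3LYP-D3(BJ)/def2-SVP in the gas phase. The blind forecast of -37.0 kcal/mol for the reaction energy in electronic energy between the separate, relaxed molecules of the two sides at ωB97M-V/def2-TZVP//B3LYP-D3(BJ)/def2-SVP in the gas phase lies 8.9 kcal/mol over the calculated value.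

Next we walk through the kinds of energy. With vibrations included, going from electronic energy to electronic energy with zero-point energy at B3LYP-D3(BJ)/def2-SVP in the gas phase raises the barrier, counted from the separated molecules, by 1.9 kcal/mol. One rung on, going from electronic energy to enthalpy at B3LYP-D3(BJ)/def2-SVP in the gas phase moves the barrier, counted from the separated molecules, by 1.0 kcal/mol, which counts as about the same. The free energy is where the number changes: we get a barrier of 32.8 kcal/mol in free energy (harmonic, 1 atm) above the separated molecules at ωB97M-V/def2-TZVP//B3LYP-D3(BJ)/def2-SVP in the gas phase. The treatment of low modes after Grimme lets the entropy of each vibration lie between that of a harmonic oscillator and that of a free rotor, closer to the rotor the softer the vibration, while zero-point energy and enthalpy stay harmonic. With it the board shows a barrier of 33.7 kcal/mol in free energy (low modes after Grimme, 1 atm) above the separated molecules at ωB97M-V/def2-TZVP//B3LYP-D3(BJ)/def2-SVP in the gas phase. Changing the standard state as well leaves us with a barrier of 31.8 kcal/mol in free energy (low modes after Grimme, 1 M) above the separated molecules at ωB97M-V/def2-TZVP//B3LYP-D3(BJ)/def2-SVP in the gas phase.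

Last, from where do we count? Starting at the complex, the same saddle point has a barrier of 20.4 kcal/mol in electronic energy above the complex of the two partners at ωB97M-V/def2-TZVP//B3LYP-D3(BJ)/def2-SVP in the gas phase.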